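I look at the drawing: `CC[B:5](CC)[CH2:2][C:7](C(F)F)=[O:6]>>CC[B:5](CC)[O:6][C:7](C(F)F)=[CH2:2]`. On the left, B5 carries two ethyl groups and is bonded to the methylene carbon C2. C2 is bonded to the carbonyl carbon C7. C7 also carries the difluoromethyl group, and O6 is its carbonyl oxygen. On the right, B5 is bonded to O6 and still carries both ethyl groups. B5-O6 forms. B5-C2 breaks. C2-C7 rises to a double bond. C7-O6 drops to a single bond. The step drawn here, read from left to right, is a 1,3-shift of boron from carbon to oxygen in an alpha-boryl ketone.

Now the questions. How high is the saddle point between these two structures? Which kind of energy do I quote? From which zero do I count? I settle the convention before any number. The setting, unless another is named: electronic energy, ωB97M-V/def2-TZVP//B3LYP-D3(BJ)/def2-SVP, the gas phase, with a barrier measured from the reactant at its lowest located minimum.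

In bare electronic energy, the calculation gives a 12.5 kcal/mol barrier at ωB97M-V/def2-TZVP//B3LYP-D3(BJ)/def2-SVP in the gas phase, in electronic energy, above the reactant at its lowest located minimum. With zero-point energy, the step has a 12.0 kcal/mol barrier at ωB97M-V/def2-TZVP//B3LYP-D3(BJ)/def2-SVP in the gas phase, in electronic energy with zero-point energy, above the reactant at its lowest located minimum. For enthalpy, I write down an 11.4 kcal/mol barrier at ωB97M-V/def2-TZVP//B3LYP-D3(BJ)/def2-SVP in the gas phase, in enthalpy, above the reactant at its lowest located minimum. The free energy of activation is the Gibbs energy difference between the transition state and the reactant, at a fixed temperature and standard state. I take the harmonic treatment first. The computed value is a 13.2 kcal/mol barrier at ωB97M-V/def2-TZVP//B3LYP-D3(BJ)/def2-SVP in the gas phase, in free energy (harmonic, 1 atm), above the reactant at its lowest located minimum. Then I change the standard state. I note a 13.2 kcal/mol barrier at ωB97M-V/def2-TZVP//B3LYP-D3(BJ)/def2-SVP in the gas phase, in free energy (harmonic, 1 M), above the reactant at its lowest located minimum. Now I change the treatment of the low modes and return to the first standard state. I get a 12.7 kcal/mol barrier at ωB97M-V/def2-TZVP//B3LYP-D3(BJ)/def2-SVP in the gas phase, in free energy (low modes after Grimme, 1 atm), above the reactant at its lowest located minimum. The standard state changes once more. I record a 12.7 kcal/mol barrier at ωB97M-V/def2-TZVP//B3LYP-D3(BJ)/def2-SVP in the gas phase, in free energy (low modes after Grimme, 1 M), above the reactant at its lowest located minimum.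

One question remains: where does the count start? One molecule reacts here, so there are no separated partners and no complex to choose between. Every barrier so far has started from the reactant at its lowest located minimum. The minimum at the reactant end of the path is a starting point of its own, and the saddle point has an 11.0 kcal/mol barrier at ωB97M-V/def2-TZVP//B3LYP-D3(BJ)/def2-SVP in the gas phase, in electronic energy, above the minimum at the reactant end of the path.

Last comes where the step leads. The step has a reaction energy of -17.9 kcal/mol at ωB97M-V/def2-TZVP//B3LYP-D3(BJ)/def2-SVP in the gas phase, in electronic energy, between the minima at the two ends of the path. The path shows a reaction energy of -18.2 kcal/mol at B3LYP-D3(BJ)/def2-SVP in the gas phase, in electronic energy, between the minima at the two ends of the path.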